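`CC(=O)[C:5](C)=[N+:8]=[N-:3].c1cc([C:6]#[CH:4])ccn1`

C5 of `CC(=O)[C:5](C)=[N+:8]=[N-:3]` carries a methyl group and an acetyl group, and it is bonded to the N8-N3 unit of the diazo group. The alkyne `c1cc([C:6]#[CH:4])ccn1` carries a pyridine ring on C6, and its other end, C4, bears a hydrogen. The product is `CC(=O)[C@:5]1(C)[N:8]=[N:3][C:6](c2ccncc2)=[CH:4]1`, in which C5 keeps the methyl and acetyl groups and C6 keeps the pyridine ring.

The step drawn here, read from left to right, is a 1,3-dipolar cycloaddition of a diazo compound to an alkyne.

Two bonds form, C5-C4 and N3-C6. C5-N8 drops to a single bond, and C4-C6 drops from a triple to a double bond. The product holds a ring of five atoms.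

How high is the barrier of this step? One saddle point carries several numbers. Which kind of energy is meant, and from which starting point is the count made?

Barriers are counted from the separated molecules; unless something else is named they are given in electronic energy, in the gas phase, at ωB97M-V/def2-TZVP//B3LYP-D3(BJ)/def2-SVP. On that footing the step has a barrier in electronic energy above the separated molecules at ωB97M-V/def2-TZVP//B3LYP-D3(BJ)/def2-SVP in the gas phase that comes to 15.5 kcal/mol.

What happens to the count once zero-point energy enters? With it the step shows a barrier in electronic energy with zero-point energy above the separated molecules at ωB97M-V/def2-TZVP//B3LYP-D3(BJ)/def2-SVP in the gas phase that comes to 16.0 kcal/mol.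

The enthalpy of activation is the enthalpy of the transition state minus the enthalpy of the starting molecules. Here the calculation arrives at a barrier in enthalpy above the separated molecules at ωB97M-V/def2-TZVP//B3LYP-D3(BJ)/def2-SVP in the gas phase that comes to 15.7 kcal/mol.

What does free energy make of the same saddle point? The harmonic treatment brings a barrier in free energy (harmonic, 1 atm) above the separated molecules at ωB97M-V/def2-TZVP//B3LYP-D3(BJ)/def2-SVP in the gas phase that comes to 28.0 kcal/mol. Handling the low modes apart brings a barrier in free energy (low modes after Grimme, 1 atm) above the separated molecules at ωB97M-V/def2-TZVP//B3LYP-D3(BJ)/def2-SVP in the gas phase that comes to 29.2 kcal/mol.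

A free energy also carries a standard state. On the molar scale the harmonic count stands at a barrier in free energy (harmonic, 1 M) above the separated molecules at ωB97M-V/def2-TZVP//B3LYP-D3(BJ)/def2-SVP in the gas phase that comes to 26.1 kcal/mol. The count with the low modes handled apart stands at a barrier in free energy (low modes after Grimme, 1 M) above the separated molecules at ωB97M-V/def2-TZVP//B3LYP-D3(BJ)/def2-SVP in the gas phase that comes to 27.3 kcal/mol.

Every number so far starts from the separated molecules. The reactant end of the path is another place: the minimum where the two partners lie in a complex. What does the climb look like from that minimum?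

Next comes a barrier in electronic energy above the complex of the two partners at ωB97M-V/def2-TZVP//B3LYP-D3(BJ)/def2-SVP in the gas phase that comes to 21.2 kcal/mol. For enthalpy the same zero gives a barrier in enthalpy above the complex of the two partners at ωB97M-V/def2-TZVP//B3LYP-D3(BJ)/def2-SVP in the gas phase that comes to 20.2 kcal/mol. For free energy it gives a barrier in free energy (harmonic, 1 atm) above the complex of the two partners at ωB97M-V/def2-TZVP//B3LYP-D3(BJ)/def2-SVP in the gas phase that comes to 23.2 kcal/mol.

How far apart do the two zeros lie? Counted from the complex of the two partners the barrier in electronic energy at B3LYP-D3(BJ)/def2-SVP in the gas phase is 7.4 kcal/mol higher than counted from the separated molecules. The depth of the complex is no sharp number here: in a double-zeta basis close partners borrow each other's basis functions, and that lowers both the complex and the transition state by a few kcal/mol against the separated molecules.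

Where does the step lead? The path ends with a reaction energy of -40.1 kcal/mol in electronic energy between the minima at the two ends of the path at B3LYP-D3(BJ)/def2-SVP in the gas phase. The step shows a reaction energy of -45.0 kcal/mol in electronic energy between the minima at the two ends of the path at ωB97M-V/def2-TZVP//B3LYP-D3(BJ)/def2-SVP in the gas phase.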